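`CC[C:3](=[O:4])[CH:2]=[C:6]=[O:8].CO[C:1]#[CH:9]`

Two bonds have to be made here, O4-C9 and C6-C1, and the drawing asks us to break none outright. Let us put the whole step on the board, with every reacting atom labelled: `CC[C:3](=[O:4])[CH:2]=[C:6]=[O:8].CO[C:1]#[CH:9]>>CC[c:3]1[o:4][cH:9][c:1](OC)[c:6](=[O:8])[cH:2]1`. The step drawn here, read from left to right, is a [4+2] cycloaddition of an alpha-oxoketene with an alkyne to a 4H-pyran-4-one.

Now we read the two partners slowly. On the left stands `CC[C:3](=[O:4])[CH:2]=[C:6]=[O:8]`. An ethyl group is attached to C3, C3 carries O4 as a carbonyl oxygen, and C3 is joined to C2. C2 bears one hydrogen and is double-bonded to C6, and C6 is double-bonded to O8. That gives us a chain of four atoms, O4, C3, C2 and C6, with an oxygen at one end and a carbon at the other. The second partner is `[CH:9]#[C:1]OC`: C1 carries the methoxy group, C9 carries a hydrogen, and the two are joined by a triple bond. The oxygen end of the chain has to bond to C9, and the carbon end has to bond to C1.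

On the right of the board we have `CC[c:3]1[cH:2][c:6](=[O:8])[c:1](OC)[cH:9][o:4]1`, a molecule with a six-membered ring that holds one oxygen. With that ring written in localised double bonds, O4-C3 drops to a single bond, C2-C6 drops to a single bond, C3-C2 rises to a double bond, and C9-C1 goes from a triple to a double bond. The ethyl group stays on C3 and the methoxy group stays on C1.

We fix what our numbers mean. Unless something else is named, an energy here is an electronic energy at B3LYP-D3(BJ)/def2-SVP in the gas phase, and a barrier is counted from the complex of the two partners. The bond orders are of Wiberg's kind, in the IAO basis.

Now we walk from the reactant end toward the product end, with the two forming bonds in view. Where on that walk does the transition state lie? The transition state comes at 32% of the stretch of the path in which the bonds change. Our eyes go to O4-C9 and C6-C1 there: at 32% of the stretch of the path in which the bonds change the electronic energy at B3LYP-D3(BJ)/def2-SVP in the gas phase is 22.9 kcal/mol above the complex of the two partners, with O4-C9 at 2.18 Å (bond order 0.20), C6-C1 at 2.16 Å (0.28).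

How high is that saddle point? The climb comes out as a 22.9 kcal/mol barrier in electronic energy above the complex of the two partners at B3LYP-D3(BJ)/def2-SVP in the gas phase, beside a 29.6 kcal/mol barrier in electronic energy above the complex of the two partners at ωB97M-V/def2-TZVP//B3LYP-D3(BJ)/def2-SVP in the gas phase.

How far have the two forming bonds come at the saddle point? The two forming bonds have made 23% of their change in bond order at the transition state, on average: by that measure (under 40% early, over 60% late) it is early; where it lies on the way, in per cent of the stretch, is another measure. The path runs in one stage.

And on the other side of the transition state, what do O4-C9 and C6-C1 look like? At 98% of the stretch of the path in which the bonds change the electronic energy at B3LYP-D3(BJ)/def2-SVP in the gas phase is 35.9 kcal/mol below the complex of the two partners, with O4-C9 at 1.49 Å (bond order 0.97), C6-C1 at 1.53 Å (0.96). At 98% of that stretch the path is not yet at its end: the energy there lies 25.1 kcal/mol above the minimum at the product end of the path. For the step as drawn the calculation gives a reaction energy of -61.0 kcal/mol in electronic energy between the minima at the two ends of the path at B3LYP-D3(BJ)/def2-SVP in the gas phase.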